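`CC[CH:5]=[N+:3]=[N-:9].CC(C)[C:1]#[CH:4]>>CC[C@H:5]1[N:3]=[N:9][CH:4]=[C:1]1C(C)C`

`CC[CH:5]=[N+:3]=[N-:9].CCO[C:1]#[CH:4]>>CCO[C:1]1=[CH:4][N:9]=[N:3][C@H:5]1CC`

The two reactions drawn here belong to one class: read from left to right, each is a 1,3-dipolar cycloaddition of a diazo compound to an alkyne.

Both members start from the same diazo compound, diazopropane, and in both the partner is a terminal alkyne. In the diazo compound, C5 carries an ethyl group and one hydrogen and is joined to N3, the central nitrogen; N3 is joined to the end nitrogen, N9. In each alkyne, C4 is the end carbon with its hydrogen, and C1 is the inner carbon of the triple bond. Two new bonds are made in both members: C5-C1 forms, and N9-C4 forms. No bond breaks as drawn. C5-N3 drops to a single bond, and C1-C4 drops from a triple to a double bond. The one change between the members is the group on C1, an atom that gains a bond: the isopropyl member has an isopropyl group there, joined through carbon, and the ethoxy member has an ethoxy group, joined through oxygen. Each product is a five-membered ring of C5, N3, N9, C4 and C1, with C5 as its one saturated ring carbon, a double bond between N3 and N9, and another between C1 and C4.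

Two barriers that lie 1.0 kcal/mol or less apart count as too close to call; electronic energy and the gas phase apply to every barrier here; a barrier means, for both members, the height above the separated molecules; one set of geometries, from B3LYP-D3(BJ)/def2-SVP, serves both levels.

At B3LYP/def2-SVP, the isopropyl member has a barrier of 19.5 kcal/mol and the ethoxy member one of 15.1 kcal/mol; between the two lies a gap of 4.4 kcal/mol, the ethoxy member being the lower.

At B3LYP-D3(BJ)/def2-SVP the calculation gives 12.3 kcal/mol for the isopropyl member and 9.3 kcal/mol for the ethoxy member; the ethoxy member's is the lower by 3.0 kcal/mol.

The barriers move by -7.2 kcal/mol for the isopropyl member and by -5.8 kcal/mol for the ethoxy member between B3LYP/def2-SVP and B3LYP-D3(BJ)/def2-SVP; with its sign, as the ethoxy member's barrier less the isopropyl member's, the gap reads -4.4 kcal/mol and then -3.0 kcal/mol: a move of 1.4 kcal/mol.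

With 407 pairs of 380 reactions of this class counted, by size, the median move is 7.0 kcal/mol for a barrier and 0.7 kcal/mol for a gap, and eight gaps of ten move by 1.7 kcal/mol or less; among the 283 pairs with a called gap at B3LYP/def2-SVP the order is the same at B3LYP-D3(BJ)/def2-SVP for 221, the other way round for 13 and too close to call for 49; the count takes in this pair too.

When a further pair of the class is taken up, take the gap at B3LYP/def2-SVP as the estimate of the gap at B3LYP-D3(BJ)/def2-SVP, usually to within 1.7 kcal/mol; the barriers themselves move at least twice as far: 7.0 kcal/mol in the median against 0.7 kcal/mol; these numbers are on the change of level alone, not on how true either level is.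

With 1.4 kcal/mol, the move of this pair's gap lies within the allowance of 1.7 kcal/mol; and the order stands: the lower barrier is the ethoxy member's at B3LYP/def2-SVP and at B3LYP-D3(BJ)/def2-SVP.

How often such an estimate holds was counted on some computed cases of the class; for further cases it may hold less often.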